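Three carbon atoms react in this step, and the groups they carry can be read straight from the drawing: `[F:3][C:7][F:2].Clc1ccccc1[C:6]#[C:8]c1ccccc1>>Clc1ccccc1[C:6]1=[C:8](c2ccccc2)[C@@:7]1([F:3])[F:2]`. C7 carries two fluorine atoms, F3 and F2, and nothing else. C6 carries a phenyl ring with a chlorine atom on the ring carbon next to the point of attachment, and C8 carries a phenyl ring with no further group on it. None of the three bears a hydrogen.

As drawn, from left to right, this step is an addition of a singlet carbene to an alkyne (a cyclopropene forms).

One partner is difluorocarbene: a neutral carbon, C7, with two bonds as drawn, both to fluorine. The other partner is an alkyne with an aryl group at each end, its C6-C8 link drawn as a triple bond. The drawn product is a cyclopropene in which C6, C7 and C8 make up a three-membered ring. Two new bonds are needed, and both start from C7: C7-C6 forms and C7-C8 forms. The link between C6 and C8 is drawn as a double bond in the product, so the double bond of the ring has an aryl group at each end. C7 ends with four bonds, two to fluorine and two to ring carbons. F3 and F2 stand on C7 on both sides of the arrow, and no bond drawn in either partner breaks.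

The aryl groups stay on C6 and C8. Counted along the bonds, the chlorine atom stands three bonds from C6 and four from C8, so the two alkyne carbons that C7 must reach are not equivalent as drawn.

The drawing says which atoms end up joined. It gives no position for the saddle point on the path between the two ends. For that, the path has to be traced from the saddle point down to the complex of the partners on one side and to the cyclopropene on the other. How far have C7-C6 and C7-C8 come at the saddle point, and where does that place this step among others of its kind?

At B3LYP-D3(BJ)/def2-SVP in the gas phase: electronic energies, counted from the complex of the two partners; a bond's progress is the share made of its change in Wiberg bond order between the path's two ends. 5.6 kcal/mol is the barrier, -53.0 kcal/mol the reaction energy. The saddle point has C7-C6 at 2.10 Å (bond order 0.33) and C7-C8 at 2.56 Å (bond order 0.21). The 45 steps of its class, computed alike, have a median of 26% for how far the two forming bonds have come at the saddle point, and eight of ten lie between 18% and 31%; here it is 26% on the mean: this step lies inside that span. These steps split at their median reaction energy, -66.8 kcal/mol: the more downhill half has its saddle points at a median of 26%, the other half at 24%: 2 points apart, the more downhill half the further along, but step by step the tie runs the other way (a correlation of +0.56 between reaction energy and progress): in this class the two halves do not part clearly; this step is of the less downhill half. Three classes computed alike, in the order of their median reaction energies, each with that median and with the median of how far the bonds have come at its saddle points: this step's class, 45 steps: -66.8 kcal/mol, 26%; a transfer of two hydrogens from an amine borane to a carbonyl group, 97 steps: -15.3 kcal/mol, 38%; a 1,3-dipolar cycloaddition of nitrous oxide to an alkene, 71 steps: +0.9 kcal/mol, 42%. On a next step of this step's class allow for 8 points to either side of the class's median: eight of ten or more of its steps lie within that. At the more reliable ωB97M-V/def2-TZVP the median reaction energy for the 1,3-dipolar cycloaddition of nitrous oxide to an alkene would be about -5 kcal/mol in place of +0.9 kcal/mol, so over half of the steps counted for it are downhill, not uphill.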